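What happens when this methyl triazine meets vinylcyclobutane, and what barrier do I allow for on a step like it?

Start with the groups as drawn in `C[c:3]1[n:10][cH:1][cH:4][n:11][n:6]1.C1CC([CH:7]=[CH2:8])C1>>C[C@:3]12[N:10]=[CH:1][C@H:4]([N:11]=[N:6]1)[C@@H:7](C1CCC1)[CH2:8]2`. C3 carries a methyl group and stands between two ring nitrogens, N6 and N10. C4 carries a hydrogen, and its ring neighbours are N11 and C1. On the alkene, C7 carries a hydrogen and a cyclobutyl group, while C8 is a methylene end with two hydrogens. The step drawn here, read from left to right, is a Diels-Alder reaction of an azine with an alkene.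

Now take the two molecules in turn. The triazine `C[c:3]1[n:10][cH:1][cH:4][n:11][n:6]1` is a six-membered ring of three nitrogens and three carbons, running C3, N10, C1, C4, N11, N6 and back to C3. C3 and C4 lie opposite each other in this ring. C1 carries a hydrogen and gains no new bond to the alkene. The alkene `[CH2:8]=[CH:7]C1CCC1` is a cyclobutane ring of four carbons, with the vinyl group attached to one ring carbon through C7.

Two new bonds form: C3-C8 and C4-C7. The alkene bond C8-C7 drops to a single bond. In the triazine ring, C3-N6, N11-C4, C3-N10 and C1-C4 each drop to a single bond, while N6-N11 and N10-C1 each rise to a double bond.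

In the product `C[C@:3]12[CH2:8][C@H:7](C3CCC3)[C@H:4]([CH:1]=[N:10]1)[N:11]=[N:6]2`, three bridges now join C3 and C4: the pair N6 and N11, the pair N10 and C1, and the saturated pair C8 and C7. Each of C3 and C4 now has four single bonds, and C3 still bears the methyl group.

Gas phase, electronic energies, barriers from the separated molecules; the geometries come from B3LYP-D3(BJ)/def2-SVP. Between B3LYP-D3(BJ)/def2-SVP and B3LYP-D3(BJ)/def2-TZVP this step's barrier moves by +3.7 kcal/mol: from 15.1 kcal/mol to 18.8 kcal/mol. Its class, 221 steps computed alike, has a median of +4.3 kcal/mol for that change, with eight of ten from +3.6 kcal/mol to +5.5 kcal/mol: this step lies inside that span. What to allow for on a next step of this class computed alike: 1.2 kcal/mol around the barrier at B3LYP-D3(BJ)/def2-SVP with the class's median added, as in eight of ten or more of these steps. For this step the sum is 19.4 kcal/mol and the barrier at B3LYP-D3(BJ)/def2-TZVP 18.8 kcal/mol: 0.6 kcal/mol apart, within the allowance.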